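Notes to self on one step. The forecaster could see the structures, the bonds that change, the level, the medium and what was asked. It could see no number of the calculation.

The step as drawn: `C/[N+:8]([CH2-:4])=[CH:6]\[c:2]1ccc([N+](=O)[O-])cc1.C[C:9]#[C:7]Br>>C[N:8]1[CH2:4][C:7](Br)=[C:9](C)[C@H:6]1[c:2]1ccc([N+](=O)[O-])cc1`

The step drawn here, read from left to right, is a 1,3-dipolar cycloaddition of an azomethine ylide to an alkyne.

Partner A is `[CH2-:4]/[N+:8](C)=[CH:6]/[c:2]1ccc([N+](=O)[O-])cc1`, which bears C2, C4, C6 and N8, and partner B is `C[C:9]#[C:7]Br`, which bears C7 and C9.

Reading the drawing first. In partner A, N8 stands in the middle of a three-atom chain, with the methylene end C4 on one side and C6 on the other. N8 also carries a methyl group. C6 is bonded to C2 of a benzene ring with a nitro group para to that bond. In partner B, C7 carries bromine and C9 carries a methyl group, with a triple bond between them. Two bonds form, C4-C7 and C6-C9, and they close a five-membered ring of N8, C4, C7, C9 and C6. C7 and C9 are joined by a double bond in the product.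

The forecaster reasoned that partner A should react as the nucleophile. It thought the nitro-substituted ring should spread the charge at C6 and weaken that end. It reasoned that the bare methylene end C4 should keep the largest orbital coefficient. The forecaster judged that bromine should make C7 the more electrophilic alkyne carbon. It expected C4-C7 to be clearly shorter than C6-C9 at the transition state. The forecaster judged the ring closure strongly exothermic. It concluded that the transition state should be early. The forecaster pictured a small electronic barrier. It reasoned that the free-energy cost should come mainly from bringing two molecules together.

Now the calculation. What follows is free energy (low modes after Grimme, 1 M) at ωB97X-D/def2-TZVP on geometries from B3LYP-D3(BJ)/def2-SVP in the gas phase, with each barrier counted from the separated molecules, wherever nothing else is named.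

The climb itself comes to a barrier of 14.3 kcal/mol at ωB97X-D/def2-TZVP//B3LYP-D3(BJ)/def2-SVP in the gas phase, in free energy (low modes after Grimme, 1 M), above the separated molecules. The blind forecast of 20.0 kcal/mol for the barrier in free energy (low modes after Grimme, 1 M) above the separated molecules at ωB97X-D/def2-TZVP//B3LYP-D3(BJ)/def2-SVP in the gas phase turned out 5.7 kcal/mol too high.

Next, the geometry of the saddle point. At the bromine-bearing end, the optimised structure has a C4-C7 distance of 2.38 Å at the transition state. The forecast of 2.22 Å for C4-C7 turned out 0.16 Å too short.

At the other end of the dipole, the same structure has a C6-C9 distance of 2.70 Å. As for this second contact, the forecast of 2.50 Å for C6-C9 turned out 0.20 Å too short.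

In the finished ring the two new bonds stand at a C4-C7 distance of 1.50 Å at the product end of the path and a C6-C9 distance of 1.52 Å. Across the whole step the calculation has a -75.6 kcal/mol reaction energy at ωB97X-D/def2-TZVP//B3LYP-D3(BJ)/def2-SVP in the gas phase, in free energy (low modes after Grimme, 1 M), between the separate, relaxed molecules of the two sides.

What does it cost to reshape the partners? The electronic distortion energy of partner A at B3LYP-D3(BJ)/def2-SVP in the gas phase, 3.9 kcal/mol, is smaller than that of partner B, 8.5 kcal/mol. Against that distortion stands an electronic interaction energy of -14.1 kcal/mol between the two distorted partners at the transition state at B3LYP-D3(BJ)/def2-SVP in the gas phase.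

Now the bonding at the saddle point. By bond order is meant the Wiberg bond order in the IAO basis, by charge the IAO charge, at B3LYP-D3(BJ)/def2-SVP. The new bonds appear there as C4-C7 with a bond order of 0.22 at the transition state and C6-C9 with a bond order of 0.13. The bonds already present in the partners appear as C9-C7 with a bond order of 2.56, C6-C2 with a bond order of 1.23 and C4-N8 with a bond order of 1.38.

How far have the new bonds come? C4-C7 stands at 22% of its change in bond order, and C6-C9 stands at 13% of its change in bond order. On average the two forming bonds stand at 18% of their change in bond order, with a synchronicity of 0.77 at the transition state.

On the course of the path, the path has a single stage, and along the path C4-C7 changes before C6-C9.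

The blind forecast that the transition state would be early holds: the saddle point is early.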